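Bonds to make and break in `C/[C:8](=[CH:9]/[C:5](c1ccoc1)=[O:7])[O:3][CH:6]=O>>C[C:8](/[CH:9]=[C:5](/c1ccoc1)[O:7][CH:6]=O)=[O:3]`: O7-C6 forms and O3-C6 breaks, which carries the formyl carbon C6 from one oxygen to the other. Start with the left-hand side, what is drawn there. The reactant is an enol formate. C8 is an alkene carbon bearing a methyl group and O3, and O3 in turn bears the formyl group, meaning C6 with its hydrogen and its own carbonyl oxygen. C9 is the other alkene carbon; it has one hydrogen and links the alkene to C5. C5 is a ketone carbon: O7 is its carbonyl oxygen, and its remaining substituent is a furan ring, attached through a ring carbon that is not next to the ring oxygen. The product carries the formyl group on O7, with the double bonds moved along the chain: C8-O3 rises to a double bond, C9-C8 drops to a single bond, C5-C9 rises to a double bond and O7-C5 drops to a single bond. C8 ends up as a ketone carbon next to its methyl group, and C5 as an alkene carbon bearing O7 and the furan ring.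

For this reaction's class there is a card (a summary in numbers, counted over reactions of one class), made from 38 reactions that we computed ourselves; as drawn, each is a 1,5-shift of an acyl group between the two oxygens of an enol ester of a 1,3-dicarbonyl compound; these reactions all start from an enol formate, acetate or other ester formed at the acetyl group of a 1,3-diketone, or an enol acetate formed at the formyl group of a 3-oxoaldehyde; in all they have 9 to 13 non-hydrogen atoms. All energies here are electronic, at ωB97M-V/def2-TZVP//B3LYP-D3(BJ)/def2-SVP in the gas phase, and a barrier is measured from the minimum at the reactant end of the path. The card's barriers: median 14.3 kcal/mol; eight in ten from 11.6 kcal/mol to 15.7 kcal/mol. The card's test on itself: each member is left out in turn and given the median of the others; the mean absolute error is 1.5 kcal/mol, and 71% of the estimates lie within two kcal/mol. The estimate for this reaction is 14.4 kcal/mol: the median of the members beside it. Computed for this reaction itself, the barrier is 11.4 kcal/mol. This reaction's barrier falls under the lower end of the span of eight of ten of the card's barriers. By 3.0 kcal/mol the estimate is too high: a miss larger than the card's mean error, 1.5 kcal/mol. At the saddle point, the card has O7-C6 between 1.67 Å and 1.77 Å in eight of ten reactions and estimates 1.74 Å; calculated: 1.67 Å; the card has O3-C6 between 1.67 Å and 1.78 Å in eight of ten reactions and estimates 1.74 Å; calculated: 1.68 Å.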